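Which bonds have to be made and broken in `O=[C:2]=[CH:9]/[CH:7]=[C:1](/Oc1ccccc1)[CH:8]=[CH2:6]>>O=[C:2]1[CH2:6][CH:8]=[C:1](Oc2ccccc2)[CH:7]=[CH:9]1`? One bond forms outright, C2-C6, and no bond breaks outright; the other five bonds that change all lie along the chain. Read that chain atom by atom: C2, C9, C7, C1, C8, C6.

What does the left side look like? C2 is the central carbon of a ketene group: it is bound to the oxygen by one double bond and to C9 by another. C9 has a single bond to C7, C7 a double bond to C1, C1 a single bond to C8, and C8 a double bond to the methylene end C6. The phenoxy group stands on C1. So the chain has three carbon-carbon double bonds, with a single bond between each neighbouring pair. Can the two ends meet? The double bond C7-C1 is drawn with C9 and C8 on the same side, so C2 and C6 can be joined into a ring.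

Now walk round that ring. C2-C6 is the new bond, and it closes a ring of six carbons. C2-C9 drops to a single bond, C9-C7 rises to a double bond, C7-C1 drops to a single bond, C1-C8 rises to a double bond, and C8-C6 drops to a single bond. Count again on the right side: two carbon-carbon double bonds, C9-C7 and C1-C8, plus the new single bond C2-C6, while the bond from C2 to oxygen stays double. The product is a ring ketone, with C2 as its carbonyl carbon and C6 as a ring methylene between C2 and C8. Does any hydrogen have to move? No: C6 keeps both of its hydrogens, and C7, C8 and C9 keep one each. Does anything leave? Nothing does: reactant and product are isomers. The phenoxy group stays on C1, and none of its bonds is among those that change.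

How high is the saddle point between these two structures? Energies are electronic, at B3LYP-D3(BJ)/def2-SVP; the barrier is counted from the minimum at the reactant end of the path; each number in a solvent rests on single points at the gas-phase geometries and is set against the gas phase; 0.5 kcal/mol or less counts as about the same. For this ring closure the calculation finds a barrier of 8.0 kcal/mol in the gas phase. With the conductor-like model, acetonitrile lowers the barrier by 0.2 kcal/mol; toluene lowers it by 0.1 kcal/mol: both count as about the same as in the gas phase. With SMD, acetonitrile lowers the barrier by 0.5 kcal/mol; toluene lowers it by 0.4 kcal/mol: both count as about the same as in the gas phase. For each solvent the two continuum models, the conductor-like one and SMD, give barriers within 0.5 kcal/mol of each other. By charge is meant the IAO charge. The labelled atoms are C1, C2, C6, C7, C8 and C9, the carbons of the chain from C2 to C6, and at them C2-C6 forms, C2-C9, C7-C1 and C8-C6 drop to single bonds, and C9-C7 and C1-C8 rise to double bonds. Signs aside, the labelled atoms bear 0.15 e less charge at the transition state than at the reactant end of the path. Take 100 steps computed alike whose labelled atoms bear over 0.10 e less charge, signs aside, at the transition state: acetonitrile in the conductor-like model lowers the barrier in 31 of them, leaves it about the same in 35 and raises it in 34; this step is among the 35 with about the same barrier; in SMD acetonitrile leaves this step's barrier about the same.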